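Which bonds change between the named atoms in the step `O[C:9](C[C:4](O)(O)[CH2:2][OH:5])=[O:7]>>O[C:9]1([OH:7])C[C:4]1(O)O.[O:5]=[CH2:2]`, and what correction does the barrier of this step carry?

The reactant `[O:7]=[C:9](O)C[C:4](O)(O)[CH2:2][OH:5]` is one open chain of four carbons. At one end stands C9, the carbon of a carboxylic acid group, which bears a hydroxy group and the doubly bonded O7. An unlabelled methylene carbon links C9 to C4, which bears two hydroxy groups and C2. C2 is a methylene carbon, and its hydroxy group consists of O5 and H5. A carbon-carbon bond forms, a hydrogen-oxygen bond forms, a carbon-carbon bond breaks, a hydrogen-oxygen bond breaks, a carbon-oxygen single bond becomes a double bond and a carbon-oxygen double bond becomes a single bond: this pattern the step shares with the other members of its class, steps that start from one molecule, all from two public data sets, all recomputed at one level. The class takes in which changing bonds share an atom and leaves out all else in a structure; in size the members go up to 10 non-hydrogen atoms.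

The chain is cut at one place: the C4-C2 bond breaks. C4 is then joined to the acid carbon, for the C4-C9 bond forms. H5 changes its partner on the oxygen side: the O5-H5 bond breaks and the O7-H5 bond forms. The C2-O5 bond rises to a double bond, and the C9-O7 bond drops to a single bond. At the saddle point the reacting atoms C4, C9, O7, H5, O5 and C2 form a ring of six atoms.

One molecule gives two. C2 and O5 leave as formaldehyde, `[CH2:2]=[O:5]`. The other product, `O[C:9]1([OH:7])C[C:4]1(O)O`, holds a new three-membered carbon ring made of C9, C4 and the methylene carbon. In it C9 bears two hydroxy groups, one of them O7-H5, and C4 bears two as well.

The two barriers told here count from the minimum at the reactant end of the path; in this class one molecule passes through the saddle point; all at B3LYP-D3(BJ)/def2-SVP, geometries and harmonic frequencies too, as an ideal gas at 298.15 K and 1 atm. To the electronic barrier are added the changes in zero-point energy and thermal enthalpy and the entropy term, which is minus the temperature times the change in entropy. For this step the calculation gives 79.6 kcal/mol in electronic energy and 76.5 kcal/mol in free energy: its correction is -3.1 kcal/mol. -2.6 kcal/mol is the median correction over 162 of the class's steps, and -4.0 kcal/mol to -1.5 kcal/mol holds four in five of them; the step told here lies inside that range. With only the electronic barrier of a further step in hand: take off 2.6 kcal/mol, keep 1.4 kcal/mol as margin; at least four of five counted steps lay inside. For this step the median correction gives 77.0 kcal/mol, the computed barrier 76.5 kcal/mol: a gap of 0.5 kcal/mol, inside the margin.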